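The forecaster's opening thought went to the two ends of the dipole in this drawing: `[CH:1]#[N+:4][NH-:6].CN(C)C(=O)[CH:3]=[C:7](C)C>>CN(C)C(=O)[C@@H:3]1[CH:1]=[N:4][NH:6][C:7]1(C)C`. As drawn, from left to right, this step is a 1,3-dipolar cycloaddition of a nitrile imine to an alkene. Partner A is `[CH:1]#[N+:4][NH-:6]`, which bears C1, N4 and N6, and partner B is `C[C:7](C)=[CH:3]C(=O)N(C)C`, which bears C3 and C7. On the drawing, C1 is the carbon end of partner A, N4 stands in the middle, and N6 is the nitrogen end, carrying one hydrogen. In partner B, C3 carries one hydrogen and the dimethylamide group, and C7 carries two methyl groups. The two bonds that form are C1-C3 and N6-C7, and the ring they close holds C1, C3, C7, N6 and N4, five atoms as drawn. The double bond C3-C7 drops to a single bond. C1-N4, drawn triple in partner A, is drawn double in the product.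

The forecaster reasoned that C1 should be the more nucleophilic end of the dipole. It mistook C3 for the electrophilic end of the alkene, which in an α,β-unsaturated amide is the β carbon, here C7. The forecaster argued that the two methyl groups would get in the way of N6 and, as part of the same mistake about polarity, that they would make C7 the less electrophilic carbon. It concluded that C1-C3 should be the shorter contact at the transition state and that N6-C7 should be clearly the longer one. The forecaster judged that the amide group should help the addition and that the two methyl groups should hinder it. It thought that counting from the complex of the two partners would add to the climb. The forecaster pictured both new bonds still some way from their final lengths. It expected C3 to have started to pucker. It concluded that the transition state should lie in the central region.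

Now the calculation, beginning with the frontier orbitals of the two partners. Partner A has the HOMO of partner A at -6.5 eV at B3LYP-D3(BJ)/def2-SVP and the LUMO of partner A at -0.7 eV at B3LYP-D3(BJ)/def2-SVP. Partner B comes with the HOMO of partner B at -6.4 eV at B3LYP-D3(BJ)/def2-SVP and the LUMO of partner B at -0.7 eV at B3LYP-D3(BJ)/def2-SVP. These levels can pair up in two ways. The gap from the HOMO of partner A to the LUMO of partner B at B3LYP-D3(BJ)/def2-SVP, 5.8 eV, and the gap from the HOMO of partner B to the LUMO of partner A at B3LYP-D3(BJ)/def2-SVP, 5.7 eV, are about the same.

Next comes the saddle point itself. The path has a single stage, and the transition state has a single imaginary frequency of 389i cm-1. Of the stretching of the two forming bonds in the imaginary mode, C1-C3 makes up 62%. In the optimised structure the reacting atoms form a ring of five atoms, and the carbonyl group on C3 is s-cis: its oxygen lies on the same side of its bond to C3 as the double bond C3-C7.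

Start with the carbon-carbon contact. The optimised structure has C1-C3 at 2.31 Å at the transition state. The forecast of 2.15 Å for C1-C3 proved 0.16 Å too short. Turning to the nitrogen-carbon contact, the structure shows N6-C7 at 2.34 Å. The forecast of 2.50 Å for N6-C7 proved 0.16 Å too long. For scale, the closed ring has C1-C3 at 1.52 Å at the product end of the path and N6-C7 at 1.48 Å.

How far have the bonds come at the saddle point? For that question, the charges are IAO charges and the bond orders are of Wiberg's kind, in the IAO basis, at B3LYP-D3(BJ)/def2-SVP. The two new bonds show C1-C3 with a bond order of 0.26 at the transition state and N6-C7 with a bond order of 0.23. The bonds already present in the partners stand at C1-N4 with a bond order of 2.10, C3-C7 with a bond order of 1.53 and N4-N6 with a bond order of 1.48. Put as progress, C1-C3 stands at 26% of its change in bond order, and N6-C7 stands at 24% of its change in bond order. The two forming bonds have made 25% of their change in bond order on average, with a synchronicity of 0.97 at the transition state. At the transition state, C1-C3 and N6-C7 are about equally far along. The blind forecast that the transition state would be central does not hold: the transition state is early.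

Next, the charges on the four atoms that take part in the new bonds. C1 carries a charge of -0.20 e on C1 at the reactant end of the path and a charge of -0.14 e on C1 at the transition state. N6 carries a charge of -0.46 e on N6 at the reactant end of the path and a charge of -0.36 e on N6 at the transition state. C3 carries a charge of -0.25 e on C3 at the reactant end of the path and a charge of -0.23 e on C3 at the transition state. C7 carries a charge of 0.09 e on C7 at the reactant end of the path and a charge of 0.10 e on C7 at the transition state. Between the partners the split is a net charge of 0.01 e on partner A at the transition state and a net charge of -0.01 e on partner B at the transition state.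

That leaves the energies. Here the level is ωB97M-V/def2-TZVP//B3LYP-D3(BJ)/def2-SVP in the gas phase, energies are told in electronic energy and a barrier is measured from the complex of the two partners, save where something else is named. Ring closure comes with a -53.4 kcal/mol reaction energy at ωB97M-V/def2-TZVP//B3LYP-D3(BJ)/def2-SVP in the gas phase, in electronic energy, between the minima at the two ends of the path. The climb to the transition state comes out as a barrier of 17.8 kcal/mol at ωB97M-V/def2-TZVP//B3LYP-D3(BJ)/def2-SVP in the gas phase, in electronic energy, above the complex of the two partners. The blind forecast of 12.0 kcal/mol for the barrier in electronic energy above the complex of the two partners at ωB97M-V/def2-TZVP//B3LYP-D3(BJ)/def2-SVP in the gas phase proved 5.8 kcal/mol too low.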